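You want the bonds that have to be made and broken, named by their atom labels. Read them off the reaction as drawn: `C1CO[B:1]([CH2:8][CH:3]=[CH2:4])O1.c1coc([CH:2]=[O:5])n1>>c1coc([C@H:2]([CH2:4][CH:3]=[CH2:8])[O:5][B:1]2OCCO2)n1`. As drawn, from left to right, this step is an allylboration of an aldehyde. Which bonds are they? C4-C2 and B1-O5 are the two new bonds, and C8-B1 is the one that breaks.

What are the two molecules? One is `[CH2:4]=[CH:3][CH2:8][B:1]1OCCO1`. Its boron atom, B1, sits in a five-membered ring with two oxygen atoms and two methylene carbons, and its third bond goes to C8. C8 is a methylene carbon joined to C3, and C3 carries a double bond to C4, the methylene end of the allyl chain. The other molecule is `[O:5]=[CH:2]c1ncco1`, an oxazole ring carrying a formyl group. Its carbon, C2, bears one hydrogen, a double bond to O5 and the ring carbon that stands between the ring oxygen and the ring nitrogen.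

Now look at the allyl chain. The carbon that parts from boron is C8, and the carbon that bonds to C2 is C4, at the other end of the chain. What becomes of the bonds in between? C3-C8 rises to a double bond, C4-C3 drops to a single bond, and O5-C2 drops to a single bond. At the saddle point, B1, C8, C3, C4, C2 and O5 form a ring of six atoms, a chair.

What is new in the product, `[CH2:8]=[CH:3][CH2:4][C@H:2]([O:5][B:1]1OCCO1)c1ncco1`? C2 is a stereocentre bearing hydrogen, the oxazole ring, O5 and C4, and B1 bears O5 in place of C8.

The geometries come from B3LYP-D3(BJ)/def2-SVP; the barriers, electronic energies in the gas phase, count from the complex of the two partners. At B3LYP-D3(BJ)/def2-SVP the saddle point lies 1.7 kcal/mol below the separated molecules and above the complex to which they first bind, 9.9 kcal/mol below them: the barriers here count from that complex. One caution: in a basis of this size each partner borrows the other's basis functions once the two are close, which lowers the complex and the transition state by a few kcal/mol against the separated molecules (basis-set superposition). This step's barrier reads 8.2 kcal/mol at B3LYP-D3(BJ)/def2-SVP and 11.5 kcal/mol at ωB97M-V/def2-TZVP, a move by +3.3 kcal/mol. The class's own record, 112 steps computed alike: a median move of +3.5 kcal/mol, eight of ten from +2.6 kcal/mol to +4.8 kcal/mol: this step lies inside that span. A next step of this class computed alike: its barrier at B3LYP-D3(BJ)/def2-SVP plus the class's median, give or take 1.3 kcal/mol, is what to expect at ωB97M-V/def2-TZVP: it held in eight of ten or more of these steps. For this step the sum is 11.7 kcal/mol and the barrier at ωB97M-V/def2-TZVP 11.5 kcal/mol: 0.2 kcal/mol apart, within the allowance; without the median added the miss is 3.3 kcal/mol; this step is one of the 112 steps counted.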